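Study notes, diazo ester plus alkyne. Read the groups off the drawings. `COC(=O)[CH:3]=[N+:7]=[N-:4]` has C3 carrying one hydrogen and an ester group, N7 in the middle of the diazo unit, and N4 bare at the terminus with no group on it. `COC(=O)C[C:2]#[C:6]C` is an internal alkyne: C2 carries a methylene group that bears an ester, and C6 carries a methyl group. Neither alkyne carbon has an ester attached directly.

The fork is about which alkyne carbon meets which end of the diazo unit. Path 2 is `COC(=O)[CH:3]=[N+:7]=[N-:4].COC(=O)C[C:2]#[C:6]C>>COC(=O)C[C:2]1=[C:6](C)[N:4]=[N:7][C@@H:3]1C(=O)OC`: C3-C2 forms and N4-C6 forms. C3, with its ester, ends up bonded to the carbon of the methylene-ester arm, and N4 ends up bonded to the carbon with the methyl group. Path 1 is `COC(=O)[CH:3]=[N+:7]=[N-:4].COC(=O)C[C:2]#[C:6]C>>COC(=O)C[C:2]1=[C:6](C)[C@@H:3](C(=O)OC)[N:7]=[N:4]1`: C3-C6 forms and N4-C2 forms. Here the ring carbon with the ester sits beside the methyl-bearing carbon, and the methylene-ester arm sits on the carbon bonded to N4. Each product is drawn with a ring of five atoms, made up of C3, C2, C6, N4 and N7, and on both paths C3-N7 drops to a single bond and C2-C6 drops from a triple to a double bond.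

The forecaster reasoned that neither alkyne carbon would be strongly polarised. It thought that the ester pull through the methylene group would weakly favour C3 meeting C2. The forecaster argued that the size of the groups should matter more. Path 2 would bring the two ester-bearing groups close at the forming C3-C2 bond, and that contact should push its barrier up by more than the weak pull would take off. The forecaster expected that path 1 would have the lower barrier, with the larger alkyne arm matched to the bare N4. It judged that the gap would be small, since the two effects should be small and partly opposed.

Energies are given in electronic energy at ωB97M-V/def2-TZVP//B3LYP-D3(BJ)/def2-SVP in the gas phase and a barrier is counted from the separated molecules, unless something else is named. The blind forecast that path 1 would have the lower barrier does not hold: the barrier in electronic energy above the separated molecules at ωB97M-V/def2-TZVP//B3LYP-D3(BJ)/def2-SVP in the gas phase on path 2, 18.3 kcal/mol, is lower than that on path 1, 21.0 kcal/mol. On the size of the gap, the blind forecast of 1.5 kcal/mol for the gap by which path 1 would lie below the other, both barriers taken in electronic energy above the separated molecules at ωB97M-V/def2-TZVP//B3LYP-D3(BJ)/def2-SVP in the gas phase, came out 4.2 kcal/mol too large.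

Now to the saddle points themselves. By bond order is meant the Wiberg bond order in the IAO basis, by charge the IAO charge, at B3LYP-D3(BJ)/def2-SVP. The transition state is early in both paths. On both paths the reacting atoms form a ring of five atoms at the transition state, and the non-reacting carbonyl group on C3 is s-trans, its oxygen on the side of its bond to C3 away from the double bond C3-N7.

Take path 2. Its transition state shows 2.24 Å for C3-C2 and 2.24 Å for N4-C6 at the transition state of path 2. Among the alkyne carbons it has C2 with a charge of -0.07 e and C6 with a charge of -0.05 e.

Now path 1. Its transition state shows 2.27 Å for C3-C6 and 2.18 Å for N4-C2 at the transition state of path 1. Among the alkyne carbons it has C2 with a charge of -0.07 e and C6 with a charge of -0.04 e.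

The other two atoms that take up new bonds come from the diazo unit: the two paths are about the same in the charge on C3 and the charge on N4, all at the transition state.

Back to the energies of the two saddle points. Path 2 is favoured over path 1, of the paths computed, and the barrier in electronic energy above the separated molecules at ωB97M-V/def2-TZVP//B3LYP-D3(BJ)/def2-SVP in the gas phase of path 2 lies 2.7 kcal/mol below that of path 1. For the finished rings, the reaction energy in electronic energy between the separate, relaxed molecules of the two sides at ωB97M-V/def2-TZVP//B3LYP-D3(BJ)/def2-SVP in the gas phase on path 2, -51.8 kcal/mol, is lower than that on path 1, -49.8 kcal/mol. One check remains on the barriers: the barrier in electronic energy above the separated molecules at B3LYP-D3(BJ)/def2-SVP in the gas phase on path 1, 15.6 kcal/mol, is higher than that on path 2, 12.9 kcal/mol.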